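Methoxymethyl member: `COC/[N:3]=[C:8](\C)[O:4][C:1](C)=O>>COC[N:3]([C:8](C)=[O:4])[C:1](C)=O`

3,5-difluorophenyl member: `C[C:1](=O)[O:4]/[C:8](C)=[N:3]/c1cc(F)cc(F)c1>>C[C:1](=O)[N:3](c1cc(F)cc(F)c1)[C:8](C)=[O:4]`

As drawn, from left to right, either reaction is a Mumm rearrangement.

The single change: the group on N3 is methoxymethyl in the methoxymethyl member and 3,5-difluorophenyl in the 3,5-difluorophenyl member, and the rest of the two reactants is identical. In both members the reactant is an open-chain isoimide. N3 is doubly bonded to C8, C8 also carries a methyl group and O4, and O4 carries an acetyl group whose carbonyl carbon is C1. Both reactions are an acyl transfer from oxygen to nitrogen: N3-C1 forms and O4-C1 breaks. C8-O4 rises to a double bond and C8-N3 drops to a single bond. C1 keeps its methyl group and its own carbonyl oxygen. The changed group sits directly on N3, an atom that gains a bond, and it stays there. In the methoxymethyl member a methylene carbon is bonded to N3, and that carbon carries the methoxy oxygen. In the 3,5-difluorophenyl member a ring carbon is bonded to N3, and the two fluorines stand meta to that carbon, further off from the reacting atoms. No bond inside either group forms or breaks. Each product is an imide: N3 holds C1 and C8 as the carbonyl carbons of two acetyl groups, plus the group it started with, and O4 is the carbonyl oxygen on C8.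

The kind of energy and the level stay the same throughout: electronic energy, at B3LYP-D3(BJ)/def2-SVP; at 1.0 kcal/mol or less a gap counts as too close to call; one set of geometries, from the gas phase, serves both media; the zero of both barriers is the reactant at its lowest located minimum.

For the methoxymethyl member the barrier in the gas phase is 16.4 kcal/mol, for the 3,5-difluorophenyl member it is 17.9 kcal/mol; the gap is 1.5 kcal/mol, and the lower barrier is the methoxymethyl member's.

In a conductor-like polarizable continuum model of acetonitrile one finds a barrier of 16.1 kcal/mol for the methoxymethyl member and of 17.1 kcal/mol for the 3,5-difluorophenyl member; at 1.0 kcal/mol apart the two are too close to call.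

The change from the gas phase to the conductor-like model of acetonitrile moves the methoxymethyl member's barrier by -0.3 kcal/mol and the 3,5-difluorophenyl member's by -0.8 kcal/mol; the gap, the 3,5-difluorophenyl member's barrier less the methoxymethyl member's, goes from +1.5 kcal/mol to +1.0 kcal/mol: a move of 0.5 kcal/mol.

Over 136 counted pairs, made of 109 reactions of this class, 0.7 kcal/mol is the median size of a barrier's move and 0.5 kcal/mol that of a gap's; eight of ten gaps move by 1.0 kcal/mol or less; 70 of the pairs have a gap that is called in the gas phase: in the conductor-like model of acetonitrile the order is kept in 51 of these, turned round in none and too close to call in 19; this pair is one of those counted.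

Where a further pair of the class comes in, the gap in the gas phase stands for the gap in the conductor-like model of acetonitrile, give or take 1.0 kcal/mol in eight cases of ten; against a gap's 0.5 kcal/mol, a barrier's own median move is 0.7 kcal/mol: more, but not twice as much; none of these numbers says how accurate the continuum model is.

Worked on this pair: a move of 0.5 kcal/mol, within the 1.0 kcal/mol that eight of ten keep; the methoxymethyl member has the lower barrier in the gas phase; in the conductor-like model of acetonitrile the two are too close to call.

How often such an estimate holds was counted on some computed cases of the class; for further cases it may hold less often.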